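Start with the frontier orbitals, and with who is who: partner A is `O=[C:7]=[C:8](Cl)Cl`, which bears C7 and C8, and partner B is `CC[C:2]#[C:4]C(C)(C)C`, which bears C2 and C4. Partner A has the HOMO of partner A at -6.5 eV at B3LYP-D3(BJ)/def2-SVP and the LUMO of partner A at -2.6 eV at B3LYP-D3(BJ)/def2-SVP. Partner B has the HOMO of partner B at -6.7 eV at B3LYP-D3(BJ)/def2-SVP and the LUMO of partner B at 1.2 eV at B3LYP-D3(BJ)/def2-SVP. Which way do electrons run between the two? Set against each other, the gap from the HOMO of partner B to the LUMO of partner A at B3LYP-D3(BJ)/def2-SVP, 4.2 eV, is smaller than the gap from the HOMO of partner A to the LUMO of partner B at B3LYP-D3(BJ)/def2-SVP, 7.7 eV. Whether charge really moves that way is a question for the transition state.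

Now the drawing: `O=[C:7]=[C:8](Cl)Cl.CC[C:2]#[C:4]C(C)(C)C>>CC[C:2]1=[C:4](C(C)(C)C)[C:7](=O)[C:8]1(Cl)Cl`. The step drawn here, read from left to right, is a [2+2] cycloaddition of a ketene with an alkyne to a cyclobutenone.

C7 is the carbonyl carbon of partner A, doubly bonded to oxygen and to C8, and C8 carries the two chlorine atoms. C2 and C4 are the carbons of the triple bond in partner B: C2 carries the ethyl group and C4 the tert-butyl group. The drawing pairs C2 with C8 and C4 with C7, and these two bonds have to form. C8-C7 drops to a single bond, and the triple bond C4-C2 ends as a double bond. The carbon-oxygen double bond of partner A stays in the product as a ketone. The product as drawn holds a four-membered ring.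

Do the two new bonds grow at one pace, or does one run ahead of the other? Where does the saddle point lie between the two ends of the path? And how high is the climb to reach it?

For what comes next, by bond order is meant the Wiberg bond order in the IAO basis, by charge the IAO charge, at B3LYP-D3(BJ)/def2-SVP. The optimised transition state shows lengths of 2.82 Å for C8-C2 and 1.80 Å for C7-C4 at the transition state. At the other end of the path the two bonds stand at C8-C2 at 1.52 Å at the product end of the path and C7-C4 at 1.49 Å. The saddle point carries a C8-C2 bond order of 0.08 at the transition state and a C7-C4 bond order of 0.47. C8-C2 has made 8% of its change in bond order, while C7-C4 has made 46% of its change in bond order. At the transition state, C7-C4 is further along than C8-C2. What motion carries the structure across the saddle point? The structure has a single imaginary frequency of 154i cm-1, and C7-C4 makes up 97% of the stretching of the two forming bonds in the imaginary mode. As for the position on the path, the saddle point is early, and the two forming bonds have made 27% of their change in bond order on average at the transition state.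

Back to the electrons: how much charge has moved between the partners at this point? Partner B has given up 0.34 e of charge at the transition state, and partner A has taken up 0.34 e of charge at the transition state. On the atoms, C7 has a charge of 0.42 e on C7 at the reactant end of the path and a charge of 0.31 e on C7 at the transition state. C2 has a charge of -0.08 e on C2 at the reactant end of the path and a charge of 0.08 e on C2 at the transition state.

That leaves the height of the climb and the end of the step. For the energies, here the level is ωB97X-D/def2-SVP//B3LYP-D3(BJ)/def2-SVP in the gas phase, energies are told in electronic energy with zero-point energy and a barrier is measured from the complex of the two partners, save where something else is named. The calculation gives a barrier of 13.6 kcal/mol in electronic energy with zero-point energy above the complex of the two partners at ωB97X-D/def2-SVP//B3LYP-D3(BJ)/def2-SVP in the gas phase. The step closes with a reaction energy of -54.2 kcal/mol in electronic energy with zero-point energy between the minima at the two ends of the path at ωB97X-D/def2-SVP//B3LYP-D3(BJ)/def2-SVP in the gas phase.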